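What can the diazo ester `COC(=O)C=[N+]=[N-]` do when it meets `CC1=CC1`, and how high is the barrier on each way?

Let us begin with what the drawings tell you. In `COC(=O)[CH:4]=[N+:6]=[N-:9]` the carbon C4 carries the ester group and one hydrogen, and it is joined to N6, which is joined in turn to the terminal N9. In `C[C:7]1=[CH:5]C1` the double bond runs between C7 and C5. C7 carries the methyl group and C5 carries a hydrogen, and both belong to a three-membered ring closed by a methylene carbon. So one end of the alkene bears a substituent, the other end bears none, and the ester group stands right on the reacting C4.

Now the fork. The two ends of the diazo unit can pair with the two alkene carbons in two ways. On paths 1 and 2, C4-C7 forms and N9-C5 forms. On paths 3 and 4, C4-C5 forms and N9-C7 forms. On all four, C4-N6 drops to a single bond and C7-C5 drops to a single bond. The whole reaction on path 1 is `COC(=O)[CH:4]=[N+:6]=[N-:9].C[C:7]1=[CH:5]C1>>COC(=O)[C@H:4]1[N:6]=[N:9][C@H:5]2C[C@@:7]12C`, and it leads to `COC(=O)[C@H:4]1[N:6]=[N:9][C@H:5]2C[C@:7]21C`. Path 2 leads to `COC(=O)[C@H:4]1[N:6]=[N:9][C@@H:5]2C[C@:7]12C`, path 3 to `COC(=O)[C@@H:4]1[N:6]=[N:9][C@@:7]2(C)C[C@@H:5]12` and path 4 to `COC(=O)[C@@H:4]1[N:6]=[N:9][C@:7]2(C)C[C@H:5]12`. Each pair of paths shares its connectivity and differs in the stereo marks at the ring atoms. As drawn, every product has a five-membered ring holding N6 and N9, fused to the three-membered ring. At each transition state the reacting atoms form a ring of five atoms, and in all four the ester carbonyl group is s-trans to the C4-N6 bond.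

From the structures alone, one would expect the choice of partners to matter most. The forecaster reasoned that C4 would be the nucleophilic end of the diazo unit. It thought that C5 would accept that carbon best. Joining C4 to C7 should force the ester-bearing carbon against the methyl group. The forecaster expected that paths 3 and 4 would sit below paths 1 and 2. The stereo choice within each pair was thought to be a smaller effect. The forecaster judged that the ester group should do best when turned away from the methylene bridge. That should put path 3 below path 4 and path 2 below path 1.

What follows is electronic energy at ωB97M-V/def2-TZVP on geometries from B3LYP-D3(BJ)/def2-SVP in the gas phase wherever nothing else is named, with each barrier counted from the separated molecules. On the order of the four barriers, the blind forecast that the barriers would rise in the order path 3, path 4, path 2 and path 1 stays open: the calculation does not settle it: in rising order of the barrier in electronic energy above the separated molecules at ωB97M-V/def2-TZVP//B3LYP-D3(BJ)/def2-SVP in the gas phase: path 1, 14.0 kcal/mol, and path 3, 14.0 kcal/mol, and path 4, 14.1 kcal/mol, and path 2, 14.3 kcal/mol, about the same.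

Put the two different pairings side by side and the barrier in electronic energy above the separated molecules at ωB97M-V/def2-TZVP//B3LYP-D3(BJ)/def2-SVP in the gas phase of path 1 and that of path 3 lie 0.0 kcal/mol apart, which counts as about the same. Path 1 and path 3 lie too close to name a winner. Across all four paths the calculation has a range of 0.3 kcal/mol between the lowest and the highest value of the barrier in electronic energy above the separated molecules at ωB97M-V/def2-TZVP//B3LYP-D3(BJ)/def2-SVP in the gas phase in the series.

What do the four transition states look like? By bond order is meant the Wiberg bond order in the IAO basis, by charge the IAO charge, at B3LYP-D3(BJ)/def2-SVP. The transition state is early in all four paths. Take the pair that joins C4 to C7. There the two forming bonds have made 27% of their change in bond order on average at the transition state of path 1, and the two forming bonds have made 28% of their change in bond order on average at the transition state of path 2. In the bonds themselves, at the transition state of path 1, C4-C7 and N9-C5 are about equally far along, and at the transition state of path 2, C4-C7 and N9-C5 are about equally far along. The optimised structures carry a synchronicity of 0.97 at the transition state of path 1 and a synchronicity of 0.98 at the transition state of path 2.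

Then take the pair that joins C4 to C5. Here the two forming bonds have made 27% of their change in bond order on average at the transition state of path 4, and the two forming bonds have made 27% of their change in bond order on average at the transition state of path 3. These structures carry a synchronicity of 0.93 at the transition state of path 4 and a synchronicity of 0.93 at the transition state of path 3.

Look at the two alkene carbons as well. One saddle point has C7 with a charge of 0.01 e at the transition state of path 1 beside C5 with a charge of -0.19 e. Another has C7 with a charge of 0.00 e at the transition state of path 3 beside C5 with a charge of -0.17 e.

What about the products? In rising order of the reaction energy in electronic energy between the separate, relaxed molecules of the two sides at ωB97M-V/def2-TZVP//B3LYP-D3(BJ)/def2-SVP in the gas phase: path 3, -57.3 kcal/mol, and path 4, -56.4 kcal/mol, about the same; path 1, -55.2 kcal/mol, and path 2, -54.9 kcal/mol, about the same.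

One more look at the barriers, now from the method that supplied the geometries. Path 1 has a 9.0 kcal/mol barrier in electronic energy above the separated molecules at B3LYP-D3(BJ)/def2-SVP in the gas phase on path 1. Path 4 has a 9.7 kcal/mol barrier in electronic energy above the separated molecules at B3LYP-D3(BJ)/def2-SVP in the gas phase on path 4. Path 3 has a 10.2 kcal/mol barrier in electronic energy above the separated molecules at B3LYP-D3(BJ)/def2-SVP in the gas phase on path 3. Path 2 has a 10.0 kcal/mol barrier in electronic energy above the separated molecules at B3LYP-D3(BJ)/def2-SVP in the gas phase on path 2.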